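Problem as set: take the step `[N:3](=[CH:2]/[CH2-:5])/[N+:4](=[CH2:9])[CH3:1]>>[N:3](=[CH:2]/[CH2:5][CH3:1])/[N:4]=[CH2:9]`, in which a methyl group sits on one atom in the reactant and on another in the product. How high is the barrier, and where between reactant and product does the transition state stand? The convention for the answer: energies are given in electronic energy at B3LYP-D3/TZVP in the gas phase, unless something else is named, and a barrier is counted from the reactant as the data set optimised it on its own. The energies are the RGD1 data set's own, at B3LYP-D3/TZVP; the set assigned the saddle point to this reaction with a trained classifier and reports no path followed from it at a DFT level; bond orders and charges are ours, at B3LYP-D3(BJ)/def2-SVP on the data set's geometries.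

Solution, from the drawn structures. The reactant `[CH2:9]=[N+:4]([CH3:1])/[N:3]=[CH:2]\[CH2-:5]` carries a formal positive charge on N4 and a formal negative charge on C5. N4 holds the methyl carbon C1 and is double-bonded to the methylene carbon C9. The chain runs N4, N3, C2, C5. In the product `[CH2:9]=[N:4]/[N:3]=[CH:2]\[CH2:5][CH3:1]` no formal charge is left, and the methyl group sits on C5. So two bonds change as drawn: C1-N4 breaks and C5-C1 forms. Counting C1, N4, N3, C2 and C5 gives a ring of five reacting atoms at the saddle point.

What kind of barrier goes with that? The forecaster reasoned that a bare methyl group bridging two atoms over a short chain should be costly in itself. Against this, the forecaster argued that moving the methyl group from the cationic nitrogen to the carbanionic carbon would cancel opposite charges, so that the product should lie below the reactant in energy. From that it expected a barrier below what a neutral methyl shift would demand. It also expected a saddle point with the bond to nitrogen only moderately stretched, and it guessed that the new bond to carbon would be somewhat longer than that.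

Energies now. For the step as a whole the calculation gives a reaction energy of -27.0 kcal/mol in electronic energy at B3LYP-D3/TZVP in the gas phase (between the molecules of the two sides, each as the data set optimised it on its own). For the climb it gives a 42.6 kcal/mol barrier in electronic energy at B3LYP-D3/TZVP in the gas phase (above the reactant as the data set optimised it on its own). On the height: the blind forecast of 28.0 kcal/mol for the barrier in electronic energy at B3LYP-D3/TZVP in the gas phase (above the reactant as the data set optimised it on its own) came out 14.6 kcal/mol too low. For the way back the calculation gives a 69.6 kcal/mol reverse barrier in electronic energy at B3LYP-D3/TZVP in the gas phase (above the product as the data set optimised it on its own).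

Geometry next. The saddle point shows lengths of 2.45 Å for C5-C1 and 2.17 Å for C1-N4 at the transition state. On the forming bond: the forecast of 2.25 Å for C5-C1 came out 0.20 Å too short. On the breaking bond: the forecast of 2.10 Å for C1-N4 came out 0.07 Å too short, which counts as a hit.

How far has each bond come? A note on definitions for later: charges are IAO charges and bond orders are Wiberg bond orders in the IAO basis, at B3LYP-D3(BJ)/def2-SVP on the data set's geometries. The calculation gives C5-C1 with a bond order of 0.39 at the transition state and C1-N4 with a bond order of 0.38. On each bond's share of its change: C5-C1 has made 38% of its change in bond order, and C1-N4 has made 60% of its change in bond order. Comparing the two shares in this one picture, at the transition state, C5-C1 is less advanced than C1-N4. For the pair, on average the two forming and breaking bonds stand at 49% of their change in bond order at the transition state, and by the calculation's count the transition state is central.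

A look at the rest of the chain and at the methyl carbon, to complete the picture of the saddle point. Along the chain the calculation gives C5-C2 with a bond order of 1.49 at the transition state, C2-N3 with a bond order of 1.41 and C9-N4 with a bond order of 1.76. For the three atoms at the heart of the shift it gives C5 with a charge of -0.34 e, C1 with a charge of -0.38 e and N4 with a charge of 0.03 e.

Answer: a barrier of 42.6 kcal/mol in electronic energy at B3LYP-D3/TZVP in the gas phase (above the reactant as the data set optimised it on its own); a central transition state.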